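Question: which bonds change between which atoms in the step `C[C@@H:7]1[O:6][CH:2]=[C:4]1c1ccc([N+](=O)[O-])cc1>>C/[CH:7]=[C:4](\c1ccc([N+](=O)[O-])cc1)[CH:2]=[O:6]`, and what barrier does the calculation give for it?

Answer: in the reactant, C4 bears a para-nitrophenyl ring, C2 bears one hydrogen, and C7, a stereocentre, bears a methyl group and one hydrogen. As drawn, from left to right, this step is a four-electron ring opening of a 2H-oxete. C2, C4, C7 and O6 make up a four-membered ring in which O6 is bonded to C2 and C7, and C2 is joined to C4 by a double bond. O6-C7 breaks. C2-C4 drops to a single bond, C4-C7 rises to a double bond, and O6-C2 rises to a double bond. The product is an open-chain enal: C2 is now the aldehyde carbon and O6 its carbonyl oxygen, while C4 carries the para-nitrophenyl ring and joins the aldehyde carbon to the alkene. C7 is the alkene carbon with the methyl group, and the drawing places that methyl group cis to the para-nitrophenyl ring across C4-C7.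

Barriers are told in electronic energy, at B3LYP-D3(BJ)/def2-SVP; the zero of every barrier is the reactant at its lowest located minimum; the structures are the gas-phase ones throughout, and a solvent model is laid on them in single-point calculations. For this step a barrier of 23.0 kcal/mol in the gas phase stands beside one of 21.2 kcal/mol in a conductor-like polarizable continuum model of acetonitrile, a shift of -1.8 kcal/mol with the change of medium. Looking at all 318 counted steps of this class, the shift of the barrier has -1.7 kcal/mol as its median and -2.4 kcal/mol to -0.8 kcal/mol as the span of eight in ten; this step is one of the counted; it lies within that span. Where a further step of this class comes in, the class's rule gives that step's barrier in the conductor-like model of acetonitrile as the one in the gas phase less 1.7 kcal/mol; the margin that goes with the estimate is 0.9 kcal/mol, the span's greatest distance from the median; no error of a continuum model is in that margin, only the spread of the shift; more than half of the median shift is margin here (0.9 kcal/mol of 1.7 kcal/mol): the direction carries to a further step, the size much less so. This step's barrier by the rule is 23.0 kcal/mol less 1.7 kcal/mol, which is 21.3 kcal/mol; in the conductor-like model of acetonitrile the calculation finds 21.2 kcal/mol, a distance of 0.1 kcal/mol, inside the margin; the barrier in the gas phase, left as it is, lies 1.8 kcal/mol from the value computed in the conductor-like model of acetonitrile.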